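What does a barrier actually count, when one saddle point can be quoted as several different numbers?

Let us start from the structures and take one step as our example: `c1ccc(-[n:5]2[n:3][n:6][c:1](-c3ccncc3)[n:9]2)cc1>>c1ccc([N-:5][N+:9]#[C:1]c2ccncc2)cc1.[N:3]#[N:6]`. The ring on the left has five members: four nitrogen atoms and one carbon. A phenyl group sits on N5, and a pyridine ring, joined through the carbon across from its nitrogen, sits on C1. N9 stands between those two substituted atoms, and N3 and N6 form the other link between them. Two bonds break, C1-N6 and N5-N3. That frees N3 and N6 as `N#N`, and it leaves N5, N9 and C1 as a chain in `[C:1](#[N+:9][N-:5]c1ccccc1)c1ccncc1`, with a negative formal charge on N5 and a positive one on N9. The step drawn here, read from left to right, is a loss of dinitrogen from a 2,5-disubstituted tetrazole to a nitrile imine.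

Now put your question to this step. How high is the saddle point? From which zero is it counted? What happens to the number at another level of theory, on the same geometries? And what happens when the medium changes?

Any number needs a convention first. Barriers are counted from the reactant at its lowest located minimum; unless something else is named they are given in electronic energy, in the gas phase, at ωB97M-V/def2-TZVP//B3LYP-D3(BJ)/def2-SVP. On that footing the step has a barrier in electronic energy above the reactant at its lowest located minimum at ωB97M-V/def2-TZVP//B3LYP-D3(BJ)/def2-SVP in the gas phase that comes to 47.6 kcal/mol.

Take the zero next. One molecule goes in here, so the count starts from that molecule. Its lowest minimum is one starting point, and the minimum at the reactant end of the path is a starting point of its own. From that second minimum the step has a barrier in electronic energy above the minimum at the reactant end of the path at ωB97M-V/def2-TZVP//B3LYP-D3(BJ)/def2-SVP in the gas phase that comes to 47.6 kcal/mol.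

Then comes the level of theory. Keep the structures and change only the method behind the energy. With the saddle point and the minima on both sides kept as optimised at B3LYP-D3(BJ)/def2-SVP, the barrier in electronic energy above the reactant at its lowest located minimum in the gas phase comes to 38.6 kcal/mol at B3LYP-D3(BJ)/def2-SVP, 38.5 kcal/mol at B3LYP-D3(BJ)/6-31G(d), 35.1 kcal/mol at B3LYP-D3(BJ)/def2-TZVP, 45.4 kcal/mol at M06-2X/6-311+G(d,p) and 47.6 kcal/mol at ωB97M-V/def2-TZVP.

Each of these can be set against the geometry's own level. For the first comparison, in electronic energy in the gas phase, the change from B3LYP-D3(BJ)/def2-SVP to B3LYP-D3(BJ)/6-31G(d)//B3LYP-D3(BJ)/def2-SVP moves the barrier, counted from the reactant at its lowest located minimum, by 0.1 kcal/mol, which counts as about the same. Next, in electronic energy in the gas phase, the change from B3LYP-D3(BJ)/def2-SVP to B3LYP-D3(BJ)/def2-TZVP//B3LYP-D3(BJ)/def2-SVP lowers the barrier, counted from the reactant at its lowest located minimum, by 3.5 kcal/mol. Then, in electronic energy in the gas phase, the change from B3LYP-D3(BJ)/def2-SVP to M06-2X/6-311+G(d,p)//B3LYP-D3(BJ)/def2-SVP raises the barrier, counted from the reactant at its lowest located minimum, by 6.8 kcal/mol.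

Last comes the medium. In the first solvent, going from the gas phase to a conductor-like polarizable continuum model of toluene at B3LYP-D3(BJ)/def2-SVP, in electronic energy, moves the barrier, counted from the reactant at its lowest located minimum, by 0.9 kcal/mol, which counts as about the same. With a second model, going from the gas phase to the SMD (solvation model based on density) continuum model of toluene at B3LYP-D3(BJ)/def2-SVP, in electronic energy, raises the barrier, counted from the reactant at its lowest located minimum, by 1.9 kcal/mol. In the other solvent, going from the gas phase to a conductor-like polarizable continuum model of acetonitrile at B3LYP-D3(BJ)/def2-SVP, in electronic energy, raises the barrier, counted from the reactant at its lowest located minimum, by 1.5 kcal/mol. With its second model, going from the gas phase to the SMD (solvation model based on density) continuum model of acetonitrile at B3LYP-D3(BJ)/def2-SVP, in electronic energy, raises the barrier, counted from the reactant at its lowest located minimum, by 2.5 kcal/mol.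

Where does the step lead? The path ends with a reaction energy of 18.4 kcal/mol in electronic energy between the minima at the two ends of the path at B3LYP-D3(BJ)/def2-SVP in the gas phase. The step has a reaction energy of 21.8 kcal/mol in electronic energy between the minima at the two ends of the path at ωB97M-V/def2-TZVP//B3LYP-D3(BJ)/def2-SVP in the gas phase.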